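`c1c(cc2n(-c3ccc(cc3)O)[c:7]([n:6]c2c1)[NH:4][C:5]([CH3:2])=[O:3])-c1ccc(O)cc1`

On the carbonyl carbon C5 sit the methyl carbon C2 and the oxygen O3, and on the amide nitrogen N4 sit the hydrogen H4 and the ring carbon C7. C7 belongs to the imidazole ring of a benzimidazole unit, where it stands between the ring nitrogen N6 and a second ring nitrogen that carries a para-hydroxyphenyl group. The fused benzene ring of the same unit holds another para-hydroxyphenyl group, attached through a single carbon-carbon bond. The whole molecule is drawn here: `c1c(cc2n(-c3ccc(cc3)O)[c:7]([n:6]c2c1)[NH:4][C:5]([CH3:2])=[O:3])-c1ccc(O)cc1`. No bond forms or breaks: this is a turn around the carbon-nitrogen bond of an N-aryl amide. The acetyl unit lies on one side of this bond and the aryl system on the other, and the drawing gives their connections while leaving their motion open. Which atoms on N4 exchange positions relative to O3? How far do the torsion angles travel? Does C5-N4 keep its length through the turn, and do the bonds at N4 stay in one plane? Do C5-O3 and C5-C2 respond at all? Does the benzimidazole unit stay still while the acetyl unit turns? What does the passage cost in energy, and do the start and end share one energy? A neural network potential named OrbMol v2 produced both energies and geometries. The torsions come first. H4 and C7 trade places: H4 is on the side of O3 before the turn, C7 after the turn. At the saddle point the torsion angle O3-C5-N4-H4 comes to 76°; it is about 0° before the turn and about -160° after the turn. The dihedral angle O3-C5-N4-C7 goes from about 180° through -57° at the transition state to about -10°. At the transition state H4 and C7 straddle the carbonyl plane and lean toward O3. Bond lengths and angles follow. C5-N4 is 1.39 Å before the turn, 1.46 Å in the transition structure and 1.38 Å after the turn. At the saddle point the total of the bond angles around N4 comes to about 340°; it is 360° before the turn and 353° after the turn. OrbMol v2 was built to copy ωB97M-V/def2-TZVPD. Attention then passes to the outer atoms. C5-C2 goes from 1.50 Å before the turn to 1.49 Å in the transition structure and to 1.51 Å after the turn, and C5-O3 is 1.20 Å in the transition state, against 1.21 Å before the turn and 1.21 Å after the turn. The tilt about N4-C7, counted from flat, reads about 45° in the transition structure, against about 5° before the turn and about 60° after the turn, and the group joined through N4-C7 turns as well. The energies come last. Numbers mean gas-phase electronic energy, counted from the first minimum. The motion carries a barrier of 14.3 kcal/mol. The path was traced from one starting conformer. The path also holds a return barrier of 12.4 kcal/mol, and the end lies 1.9 kcal/mol above the start. Just one of the two paths over the top was calculated.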